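`C[C@H]1[C@@H](C=O)[C@@H:9]2[N:4]=[N:6][C@@:3]1(C)[N:8]=[N:7]2`

I start at the bridgeheads. C3 carries a methyl group and C9 carries a hydrogen. The ring carbon next to C3 bears a methyl group, and the ring carbon next to C9 bears the aldehyde group. Two bridges of two nitrogens each join C3 to C9, and the third bridge is those two substituted carbons.

I write the step down as drawn: `C[C@H]1[C@@H](C=O)[C@@H:9]2[N:4]=[N:6][C@@:3]1(C)[N:8]=[N:7]2>>C[C@H]1[C@@H](C=O)[CH:9]=[N:4][N:6]=[C:3]1C.[N:7]#[N:8]`.

As drawn, from left to right, this step is a retro-Diels-Alder loss of dinitrogen from the bicyclic adduct of an azine and an alkene.

I read the changes off the two sides. C3-N8 and N7-C9 break. C3-N6 and C9-N4 rise to double bonds, and N4-N6 drops to a single bond. N7 and N8 leave as dinitrogen.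

What would a forecaster make of this from the structures alone? The forecaster pictured both carbon-nitrogen bonds lengthening roughly in concert. It reasoned that the incipient triple bond and the developing ring conjugation should stabilise the transition state. The forecaster thought the methyl group on C3 should slightly ease cleavage, and the remote aldehyde should have a small effect. The forecaster argued that dinitrogen's triple bond and the two new carbon-nitrogen double bonds should carry the reaction strongly downhill.

Now I need an energy, so I fix the convention. Barriers are counted from the reactant at its lowest located minimum; unless something else is named they are given in electronic energy, in the gas phase, at ωB97M-V/def2-TZVP//B3LYP-D3(BJ)/def2-SVP.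

The calculation gives a barrier of 14.0 kcal/mol in electronic energy above the reactant at its lowest located minimum at ωB97M-V/def2-TZVP//B3LYP-D3(BJ)/def2-SVP in the gas phase.

The blind forecast of 13.0 kcal/mol for the barrier in electronic energy above the reactant at its lowest located minimum at ωB97M-V/def2-TZVP//B3LYP-D3(BJ)/def2-SVP in the gas phase was 1.0 kcal/mol too low, which counts as a hit.

That is one barrier, and I now change the kind of energy one term at a time. Zero-point energy is the vibrational energy that a molecule retains even at absolute zero. Adding it, I reach a barrier of 12.1 kcal/mol in electronic energy with zero-point energy above the reactant at its lowest located minimum at ωB97M-V/def2-TZVP//B3LYP-D3(BJ)/def2-SVP in the gas phase. Thermal terms bring me to a barrier of 12.4 kcal/mol in enthalpy above the reactant at its lowest located minimum at ωB97M-V/def2-TZVP//B3LYP-D3(BJ)/def2-SVP in the gas phase. Next I take a barrier of 11.8 kcal/mol in free energy (harmonic, 1 atm) above the reactant at its lowest located minimum at ωB97M-V/def2-TZVP//B3LYP-D3(BJ)/def2-SVP in the gas phase. I change the treatment of the low modes and arrive at a barrier of 11.9 kcal/mol in free energy (low modes after Grimme, 1 atm) above the reactant at its lowest located minimum at ωB97M-V/def2-TZVP//B3LYP-D3(BJ)/def2-SVP in the gas phase. I change the standard state for the harmonic case and write down a barrier of 11.8 kcal/mol in free energy (harmonic, 1 M) above the reactant at its lowest located minimum at ωB97M-V/def2-TZVP//B3LYP-D3(BJ)/def2-SVP in the gas phase. The same change for the Grimme case leaves me with a barrier of 11.9 kcal/mol in free energy (low modes after Grimme, 1 M) above the reactant at its lowest located minimum at ωB97M-V/def2-TZVP//B3LYP-D3(BJ)/def2-SVP in the gas phase.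

Now I keep the geometries and swap the functional. With the saddle point and the minima on both sides kept as optimised at B3LYP-D3(BJ)/def2-SVP, the barrier in electronic energy above the reactant at its lowest located minimum in the gas phase comes to 10.8 kcal/mol at B3LYP-D3(BJ)/def2-SVP, 12.8 kcal/mol at M06-2X/6-311+G(d,p), 14.3 kcal/mol at ωB97X-D/6-311+G(d,p) and 14.0 kcal/mol at ωB97M-V/def2-TZVP.

I set two of these against the level of the geometries. Going from B3LYP-D3(BJ)/def2-SVP to M06-2X/6-311+G(d,p)//B3LYP-D3(BJ)/def2-SVP, in electronic energy in the gas phase, raises the barrier, counted from the reactant at its lowest located minimum, by 2.0 kcal/mol. Then, going from B3LYP-D3(BJ)/def2-SVP to ωB97X-D/6-311+G(d,p)//B3LYP-D3(BJ)/def2-SVP, in electronic energy in the gas phase, raises the barrier, counted from the reactant at its lowest located minimum, by 3.5 kcal/mol.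

I add a medium last. Going from the gas phase to a conductor-like polarizable continuum model of acetonitrile at B3LYP-D3(BJ)/def2-SVP, in electronic energy, moves the barrier, counted from the reactant at its lowest located minimum, by 0.2 kcal/mol, which counts as about the same. Next, going from the gas phase to the SMD (solvation model based on density) continuum model of acetonitrile at B3LYP-D3(BJ)/def2-SVP, in electronic energy, moves the barrier, counted from the reactant at its lowest located minimum, by 0.1 kcal/mol, which counts as about the same. I turn to the other solvent: going from the gas phase to a conductor-like polarizable continuum model of toluene at B3LYP-D3(BJ)/def2-SVP, in electronic energy, moves the barrier, counted from the reactant at its lowest located minimum, by 0.0 kcal/mol, which counts as about the same. I switch the model once more: going from the gas phase to the SMD (solvation model based on density) continuum model of toluene at B3LYP-D3(BJ)/def2-SVP, in electronic energy, moves the barrier, counted from the reactant at its lowest located minimum, by 0.1 kcal/mol, which counts as about the same.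

Now I follow the step to its end.

The path closes with a -36.0 kcal/mol reaction energy in electronic energy between the minima at the two ends of the path at B3LYP-D3(BJ)/def2-SVP in the gas phase.

The single-point energies give a -37.9 kcal/mol reaction energy in electronic energy between the minima at the two ends of the path at ωB97M-V/def2-TZVP//B3LYP-D3(BJ)/def2-SVP in the gas phase.

The separated species show a -37.7 kcal/mol reaction energy in electronic energy between the separate, relaxed molecules of the two sides at ωB97M-V/def2-TZVP//B3LYP-D3(BJ)/def2-SVP in the gas phase.

The blind forecast of -48.0 kcal/mol for the reaction energy in electronic energy between the separate, relaxed molecules of the two sides at ωB97M-V/def2-TZVP//B3LYP-D3(BJ)/def2-SVP in the gas phase was 10.3 kcal/mol too low.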